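In `C[Si](C)(C)O[c:5]1nc[cH:4][n:2][n:3]1.Br[C:6]#[CH:8]>>C[Si](C)(C)O[c:5]1nc[cH:4][c:6](Br)[cH:8]1.[N:2]#[N:3]`, a trimethylsilyloxy group sits on C5, a hydrogen on C4, a bromine on C6 and a hydrogen on C8. C5 stands between N3 and the other ring nitrogen, C4 is bonded to N2 and to a ring carbon that carries hydrogen, and N2 and N3 are bonded to each other. Partner A is `C[Si](C)(C)O[c:5]1nc[cH:4][n:2][n:3]1`, which bears N2, N3, C4 and C5, and partner B is `[CH:8]#[C:6]Br`, which bears C6 and C8. As drawn, from left to right, this step is a Diels-Alder reaction of a triazine or pyridazine with an alkyne in which dinitrogen leaves in the same kinetic step. From the saddle point the path followed at this level leads down to the aromatic ring and dinitrogen and passes the bicyclic adduct's geometry without stopping at a minimum.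

Two bonds must form, C5-C8 and C4-C6, and two must break, C5-N3 and N2-C4. Each new bond joins a carbon of partner A to a carbon of partner B: C5, with its silyloxy group, meets C8, with its hydrogen, and C4 meets C6, the carbon with the bromine. N2 and N3 leave the ring as dinitrogen, and C6 and C8 take their place in the product ring. Do the two new bonds grow at the same pace, given that the two ends of partner B carry different atoms? Do C5-N3 and N2-C4 start to give way while the new bonds are forming, or only once they are complete?

Charges are IAO charges and bond orders are Wiberg bond orders in the IAO basis, at B3LYP-D3(BJ)/def2-SVP. The saddle point has a single imaginary frequency of 543i cm-1 and lengths of 2.20 Å for C5-C8 and 2.11 Å for C4-C6 and 1.39 Å for C5-N3 and 1.38 Å for N2-C4 at the transition state. The two ring bonds start from C5-N3 measuring 1.35 Å at the reactant end of the path and N2-C4 measuring 1.33 Å. For the new bonds, C5-C8 stands at 23% of its change in bond order at the transition state, and C4-C6 stands at 28% of its change in bond order. In the calculation, at the transition state, C4-C6 and C5-C8 are about equally far along. For the breaking bonds, C5-N3 stands at 14% of its change in bond order at the transition state, and N2-C4 stands at 16% of its change in bond order. Along the path C5-N3 and N2-C4 change together, and along the path C5-C8 changes before C5-N3. The path runs in two stages through a single transition state, with no minimum between them. The four forming and breaking bonds have made 20% of their change in bond order on average at the transition state, and this is an early transition state.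

How high is the climb to this point? Unless something else is named, barriers are counted from the complex of the two partners and given in free energy (harmonic, 1 M), in the gas phase, at ωB97M-V/def2-TZVP//B3LYP-D3(BJ)/def2-SVP. The calculation gives a barrier that comes to 33.5 kcal/mol above the complex of the two partners, in free energy (harmonic, 1 M) at ωB97M-V/def2-TZVP//B3LYP-D3(BJ)/def2-SVP in the gas phase. What does it cost, in electronic energy, to bend each partner into shape? The electronic distortion energy of partner A at B3LYP-D3(BJ)/def2-SVP in the gas phase, 21.2 kcal/mol, is larger than that of partner B, 14.7 kcal/mol. The 21.2 kcal/mol of electronic energy to distort partner A, the 14.7 kcal/mol of electronic energy to distort partner B and the electronic interaction energy of -13.9 kcal/mol between them add up to the barrier of 22.0 kcal/mol in electronic energy above the separated molecules at B3LYP-D3(BJ)/def2-SVP in the gas phase. Which pairing of frontier orbitals lies closer in energy? The gap from the HOMO of partner B to the LUMO of partner A at B3LYP-D3(BJ)/def2-SVP, 5.4 eV, is smaller than the gap from the HOMO of partner A to the LUMO of partner B at B3LYP-D3(BJ)/def2-SVP, 6.5 eV. The step closes with a -104.0 kcal/mol reaction energy between the minima at the two ends of the path, in free energy (harmonic, 1 M) at ωB97M-V/def2-TZVP//B3LYP-D3(BJ)/def2-SVP in the gas phase.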